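Student: How high is the barrier when the small ring in `CN(C)/C=C1/NO1` opens, and how close does a forecast made from the drawings alone come?

Let us begin with what the forecaster could see, and what it could not. It had the two structures, the list of bonds that change, and the level and medium of the calculation. It had no energy, no distance and no bond order. The whole step is `CN(C)/C=[C:6]1\[O:2][NH:8]1>>CN(C)C=[C:6]=[NH+:8][O-:2]`. In the reactant, C6, O2 and N8 make up a three-membered ring, and C6 also carries a double bond to the outside carbon that bears the dimethylamino group. In the product the ring is gone: C6-O2 breaks, O2 stays on N8 with a formal negative charge, and N8 carries a formal positive charge in a chain of cumulated double bonds.

From these drawings the forecaster reasoned that the small ring with a trigonal carbon in it would be eager to open. It expected the dimethylamino group to push electron density toward C6 while the oxygen departs, and it expected the oxygen to take up negative charge readily. The forecaster concluded that the opening should release energy and should cost few kilocalories. It inferred that the transition state should come early, with the carbon-oxygen bond expected to be stretched but still in being.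

Now to the calculation, geometry before energy. The ring bond starts with C6-O2 measuring 1.35 Å at the reactant end of the path, and the optimised saddle point has C6-O2 measuring 1.96 Å at the transition state. For that distance, the forecast of 1.92 Å for C6-O2 is 0.04 Å shorter than the calculated value and counts as a hit. The saddle point has a single imaginary frequency of 812i cm-1, and the path has a single stage.

How far along is the bond breaking at that geometry? A word on the scheme is needed here: bond orders are Wiberg bond orders in the IAO basis and charges are IAO charges, at B3LYP-D3(BJ)/def2-SVP. At the saddle point the analysis finds a bond order of 0.45 for C6-O2 at the transition state, next to a bond order of 1.43 for N8-C6 and a bond order of 0.99 for N8-O2. The oxygen carries -0.29 e on O2 at the reactant end of the path and -0.51 e on O2 at the transition state. Expressed as progress, C6-O2 has made 84% of its change in bond order. On the place of the saddle point along the path, the blind forecast that the transition state would be early does not hold: the transition state is late.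

That leaves the energies, and they need a convention: barriers are counted from the minimum at the reactant end of the path; unless something else is named they are given in electronic energy, in the gas phase, at ωB97M-V/def2-TZVP//B3LYP-D3(BJ)/def2-SVP. Across the whole step the calculation gives a reaction energy in electronic energy between the minima at the two ends of the path at ωB97M-V/def2-TZVP//B3LYP-D3(BJ)/def2-SVP in the gas phase that comes to 6.0 kcal/mol. At this level the step is uphill, so the forecast that the opening would release energy does not hold. The height of the saddle point was evaluated with three functionals on one geometry: with the saddle point and the minima on both sides kept as optimised at B3LYP-D3(BJ)/def2-SVP, the barrier in electronic energy above the minimum at the reactant end of the path in the gas phase comes to 45.7 kcal/mol at B3LYP-D3(BJ)/def2-SVP, 51.9 kcal/mol at M06-2X/def2-TZVP and 48.7 kcal/mol at ωB97M-V/def2-TZVP. The blind forecast of 14.0 kcal/mol for the barrier in electronic energy above the minimum at the reactant end of the path at ωB97M-V/def2-TZVP//B3LYP-D3(BJ)/def2-SVP in the gas phase lies 34.7 kcal/mol under the calculated value.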